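Start with what you can read off the drawing. In `C[CH:6]=[N+:1]=[N-:5]` you have a methyl group and one hydrogen on C6, and C6 is doubly bonded to N1, which carries the positive charge; N5, at the open end of the chain, carries the negative charge. In `C[C:9](C1CCCC1)=[CH2:3]` you have a carbon-carbon double bond between C9 and C3. C9 bears a methyl group and a cyclopentyl group, and C3 is a methylene end. Notice the count of carbon groups on each reacting atom: C6 has one, C9 has two, and N5 and C3 have none.

Now look at the other side, `C[C@@H:6]1[N:1]=[N:5][CH2:3][C@:9]1(C)C1CCCC1`. There C6, N1, N5, C3 and C9 make up a five-membered ring. C6 keeps its methyl group and its hydrogen, C9 keeps its methyl group and its cyclopentyl group, and N1 and N5 are joined by a double bond and carry no charge. Go through the drawing bond by bond and you find that two bonds form, C6-C9 and N5-C3. C9-C3 drops to a single bond, and C6-N1 drops to a single bond as well. So the two carbons with groups on them join each other, and N5 joins the methylene end.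

The step drawn here, read from left to right, is a 1,3-dipolar cycloaddition of a diazo compound to an alkene.

You need two conventions for the numbers. Unless something else is named, barriers are counted from the complex of the two partners and given in electronic energy, in the gas phase, at B3LYP-D3(BJ)/def2-SVP. The bond orders are of Wiberg's kind, in the IAO basis. The path has a single stage.

Put your finger on C6 and C9, then on N5 and C3, the two pairs that the new bonds join. 26% of the way along the stretch of the path in which the bonds change, the electronic energy at B3LYP-D3(BJ)/def2-SVP in the gas phase lies 16.1 kcal/mol above the complex of the two partners; C6-C9 measures 2.45 Å (bond order 0.17), N5-C3 measures 2.39 Å (0.17).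

Stay with those two pairs and move on to the saddle point. Where does the transition state lie? The transition state lies at 40% of the stretch of the path in which the bonds change. How high does it stand? The calculation gives an 18.4 kcal/mol barrier at B3LYP-D3(BJ)/def2-SVP in the gas phase, in electronic energy, above the complex of the two partners. Beside it stands a 20.8 kcal/mol barrier at ωB97M-V/def2-TZVP//B3LYP-D3(BJ)/def2-SVP in the gas phase, in electronic energy, above the complex of the two partners. Is this transition state early or late? Early or late is judged here by the bond orders: on average the two forming bonds have come 34% of their way at the transition state (early under 40%, late over 60%), which makes it early; the place on the way, in per cent of the stretch, is a second measure.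

Now you are on the descent. Where do C6-C9 and N5-C3 stand here? 96% of the way along the stretch of the path in which the bonds change, the electronic energy at B3LYP-D3(BJ)/def2-SVP in the gas phase lies 16.8 kcal/mol below the complex of the two partners; C6-C9 measures 1.69 Å (bond order 0.90), N5-C3 measures 1.65 Å (0.91).

At 96% of that stretch the path is not yet at its end: the energy there lies 11.0 kcal/mol above the minimum at the product end of the path. For the step as a whole, the calculation finds a -27.8 kcal/mol reaction energy at B3LYP-D3(BJ)/def2-SVP in the gas phase, in electronic energy, between the minima at the two ends of the path. B3LYP-D3(BJ)/def2-SVP puts this step's reaction energy too high: on the same geometries ωB97M-V/def2-TZVP gives -35.4 kcal/mol.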